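A: Start with the drawing. `c1(cc[cH:2][c:4]([C:1]([N:5]([CH3:3])[C:6](C)(C)[CH3:7])=[O:8])c1)-c1cc2c(c(-c3ccc(F)cc3)oc2cc1)C(NC)=O`

B: Begin at the methylamide on the furan ring of the benzofuran. The neighbouring furan carbon, bonded to the ring oxygen, carries a fluorophenyl ring. From the benzene half of the benzofuran a bond leads to a further benzene ring, and at the meta position of that ring sits C4. C4-C1 joins the ring to the carbonyl carbon, C1 carries O8, and C1-N5 leads to the amide nitrogen. N5 carries the methyl C3 and the tert-butyl carbon C6, and C7 is one methyl of that tert-butyl group.

A: C1-N5 is the moving part, and start and end share this one drawing.

B: The step is a turn around the carbon-nitrogen bond of a tertiary amide.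

A: Where do the numbers come from?

B: A neural network potential named OrbMol v2 provided geometries and energies.

A: A forecast came first. The forecaster saw the drawing, the type of step and a note on the start, and no number.

B: The forecaster set aside the benzofuran, the fluorophenyl ring and the secondary amide as distant, good for slight electronic tuning at most. It placed the tert-butyl group beside the small oxygen O8 at the start and the methyl beside the aryl ring, with that ring turned well out of the amide plane, and it called this the comfortable arrangement. At the end the bulky group was pressed against the aryl ring, which even a ring standing almost upright could not fully relieve, and it judged the end the less stable form. It began from the barrier of an ordinary tertiary benzamide in the gas phase and then brought it down, reasoning that the crowded nitrogen already strained the ground state, that the turned ring left little conjugation to compete, and that rotation released the clash around the nitrogen. At the saddle it saw donation from the nitrogen into the carbonyl lost and the nitrogen pyramidalised, with the axis stretching, perhaps a touch further for the bulk.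

A: What did the calculation find?

B: The measure is gas-phase electronic energy, from the starting form. The calculation yields a barrier of 9.0 kcal/mol. One starting conformer underlies the barrier. The forecast of 11.5 kcal/mol for the barrier was 2.5 kcal/mol too high.

A: How do the two ends compare?

B: Counted from the start, the final form is 3.7 kcal/mol higher. 5.3 kcal/mol for the reverse step completes the energy account. On end minus start the forecaster said 3.0 kcal/mol, which is 0.7 kcal/mol too low.

A: What stands behind the source?

B: OrbMol v2 mimics ωB97M-V with def2-TZVPD.

A: What does the axis do?

B: C1-N5 goes from 1.37 Å in the form it leaves to 1.44 Å in the transition structure and to 1.37 Å in the form it reaches. For the axis at the saddle point the forecast stood at 1.45 Å, 0.01 Å too long. C1-C4 goes from 1.50 Å in the form it leaves to 1.49 Å at the saddle and to 1.50 Å in the form it reaches. The angle sum at N5 is 356° in the form it leaves, about 340° at the transition state and 358° in the form it reaches.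

A: Where do the groups on N5 go?

B: C6 and C3 trade places: C6 is on the side of O8 in the form it leaves, C3 in the form it reaches. At the saddle point both groups on N5 lean toward O8, one on each face of the carbonyl plane. The torsion O8-C1-N5-C3 reads 66° at the transition state, against about 145° in the form it leaves and about 15° in the form it reaches. The torsion O8-C1-N5-C6 reads -65° in the transition state, against about -10° in the form it leaves and about -150° in the form it reaches.

A: Does any other bond take part?

B: A turn about C4-C1 comes with the motion. In the form it leaves the twist about C4-C1 (zero when flat) is about 40°, at the transition state about 0°, in the form it reaches about 55°. N5-C6 turns as well on the way. The torsion C1-N5-C6-C7 is about -50° in the form it leaves, -45° at the saddle and about 10° in the form it reaches.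

A: What remains open?

B: Only one of the two ways over the top was calculated.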